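In `c1cc[c:6]([O:3][C:9](C2CCC2)=[S:7])cc1>>c1cc[c:6]([S:7][C:9](C2CCC2)=[O:3])cc1`, the bond C6-S7 has to be made and the bond C6-O3 has to be broken. The step drawn here, read from left to right, is a 1,3 shift of an aryl group from oxygen to sulfur in O-aryl thiono compounds. The ring carbon C6 leaves O3 for S7. C9 stays bonded to both O3 and S7 and keeps its cyclobutyl group. O3-C9 rises to a double bond, and C9-S7 drops to a single bond.

What does it cost to carry the aryl group across, and how far does that number differ from level to level? The saddle point and the minima on both sides were optimised at B3LYP-D3(BJ)/def2-SVP in gas phase. Each of the other levels is a single point on those structures. The level is B3LYP-D3(BJ)/def2-SVP in the gas phase, the energies are given in electronic energy and a barrier is counted from the reactant at its lowest located minimum, unless something else is named.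

Start with the level that differs from the reference in its dispersion term alone. What does that change do to the barrier? With B3LYP-D3(BJ)/def2-SVP as the reference, B3LYP/def2-SVP//B3LYP-D3(BJ)/def2-SVP moves the barrier, counted from the reactant at its lowest located minimum, by no more than 0.9 kcal/mol, in electronic energy in the gas phase: the two values count as about the same.

Next comes a change of basis set alone. With B3LYP-D3(BJ)/def2-SVP as the reference, B3LYP-D3(BJ)/6-31G(d)//B3LYP-D3(BJ)/def2-SVP moves the barrier, counted from the reactant at its lowest located minimum, by no more than 0.4 kcal/mol, in electronic energy in the gas phase: the two values count as about the same.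

Then a change of functional on that basis set. With B3LYP-D3(BJ)/def2-SVP as the reference, M06-2X/6-31G(d)//B3LYP-D3(BJ)/def2-SVP gives a barrier, counted from the reactant at its lowest located minimum, that is 5.8 kcal/mol higher, in electronic energy in the gas phase.

The last level changes functional and basis set at once. With B3LYP-D3(BJ)/def2-SVP as the reference, ωB97X-D/def2-TZVP//B3LYP-D3(BJ)/def2-SVP gives a barrier, counted from the reactant at its lowest located minimum, that is 2.5 kcal/mol higher, in electronic energy in the gas phase.

With the shifts told, how high is the barrier itself at each level? Level after level on the same structures (the saddle point and the minima on both sides, from B3LYP-D3(BJ)/def2-SVP), the barrier in electronic energy above the reactant at its lowest located minimum in the gas phase reads 42.6 kcal/mol at B3LYP-D3(BJ)/def2-SVP, 43.5 kcal/mol at B3LYP/def2-SVP, 42.2 kcal/mol at B3LYP-D3(BJ)/6-31G(d), 48.4 kcal/mol at M06-2X/6-31G(d) and 45.1 kcal/mol at ωB97X-D/def2-TZVP.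

Now the two end points of the step: the aryl group on O3 and the aryl group on S7. The optimised minima show a reaction energy of -9.5 kcal/mol at B3LYP-D3(BJ)/def2-SVP in the gas phase, in electronic energy, between the reactant and the product, each at its lowest located minimum. In the order used for the shifts, the calculation then gives a reaction energy of -8.9 kcal/mol at B3LYP/def2-SVP//B3LYP-D3(BJ)/def2-SVP in the gas phase, in electronic energy, between the reactant and the product, each at its lowest located minimum and a reaction energy of -8.9 kcal/mol at B3LYP-D3(BJ)/6-31G(d)//B3LYP-D3(BJ)/def2-SVP in the gas phase, in electronic energy, between the reactant and the product, each at its lowest located minimum. Then come a reaction energy of -7.3 kcal/mol at M06-2X/6-31G(d)//B3LYP-D3(BJ)/def2-SVP in the gas phase, in electronic energy, between the reactant and the product, each at its lowest located minimum and a reaction energy of -11.2 kcal/mol at ωB97X-D/def2-TZVP//B3LYP-D3(BJ)/def2-SVP in the gas phase, in electronic energy, between the reactant and the product, each at its lowest located minimum.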